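The question is how high the barrier of this step stands, and how its value depends on the kind of energy, the level of theory and the medium.

In `C/[N+:8]([O-:4])=[CH:2]/c1cccc(C(F)(F)F)c1.FC(F)(F)[C:6]#[CH:1]>>C[N:8]1[O:4][C:6](C(F)(F)F)=[CH:1][C@H:2]1c1cccc(C(F)(F)F)c1`, C2 carries a hydrogen and an aryl ring with a trifluoromethyl group in the meta position, N8 carries a methyl group and O4, C6 carries a trifluoromethyl group, and C1 carries a hydrogen. N8 is formally positive and O4 formally negative. The new bonds are C2-C1 and O4-C6, C2-N8 drops to a single bond, and C1-C6 drops from a triple to a double bond. The product ring holds five atoms: N8, O4, C6, C1 and C2. As drawn, from left to right, this step is a 1,3-dipolar cycloaddition of a nitrone to an alkyne.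

The forecaster reasoned that the trifluoromethyl group on C6 would lower the empty orbital of the alkyne. The forecaster assumed that the group on the aryl ring would act on the nitrone only weakly from its meta position. The alkyne should have to bend at both carbons in the transition state, and that should cost something. The forecaster concluded that the barrier would be somewhat lower than for an unactivated alkyne. For the overall energy, the forecaster reasoned that two pi bonds would become two new sigma bonds. It thought the high energy of the triple bond would add to the gain. Loss of conjugation between the nitrone and the aryl ring should offset part of that gain. The step should still run downhill on balance.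

The setting, unless another is named: electronic energy, ωB97M-V/def2-TZVP//B3LYP-D3(BJ)/def2-SVP, the gas phase, with a barrier measured from the complex of the two partners. The calculation places the saddle point at a barrier of 15.6 kcal/mol at ωB97M-V/def2-TZVP//B3LYP-D3(BJ)/def2-SVP in the gas phase, in electronic energy, above the complex of the two partners. The blind forecast of 14.0 kcal/mol for the barrier in electronic energy above the complex of the two partners at ωB97M-V/def2-TZVP//B3LYP-D3(BJ)/def2-SVP in the gas phase was 1.6 kcal/mol too low, which counts as a hit.

Zero-point energy is the vibrational energy that a molecule retains even in its lowest vibrational state. With this term included, the climb comes to a barrier of 15.8 kcal/mol at ωB97M-V/def2-TZVP//B3LYP-D3(BJ)/def2-SVP in the gas phase, in electronic energy with zero-point energy, above the complex of the two partners. Enthalpy is next, with a barrier of 14.8 kcal/mol at ωB97M-V/def2-TZVP//B3LYP-D3(BJ)/def2-SVP in the gas phase, in enthalpy, above the complex of the two partners. The step to free energy brings a barrier of 18.8 kcal/mol at ωB97M-V/def2-TZVP//B3LYP-D3(BJ)/def2-SVP in the gas phase, in free energy (harmonic, 1 atm), above the complex of the two partners. Treating the low modes separately gives a barrier of 17.5 kcal/mol at ωB97M-V/def2-TZVP//B3LYP-D3(BJ)/def2-SVP in the gas phase, in free energy (low modes after Grimme, 1 atm), above the complex of the two partners. A change of standard state brings a barrier of 18.8 kcal/mol at ωB97M-V/def2-TZVP//B3LYP-D3(BJ)/def2-SVP in the gas phase, in free energy (harmonic, 1 M), above the complex of the two partners. With the low modes treated in that state as well, the value is a barrier of 17.5 kcal/mol at ωB97M-V/def2-TZVP//B3LYP-D3(BJ)/def2-SVP in the gas phase, in free energy (low modes after Grimme, 1 M), above the complex of the two partners.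

Now the level of theory. Keeping the structures of the saddle point and of the minima on both sides as B3LYP-D3(BJ)/def2-SVP gave them, the barrier in electronic energy above the complex of the two partners in the gas phase is 14.1 kcal/mol at B3LYP-D3(BJ)/def2-SVP, 15.6 kcal/mol at B3LYP/6-31G(d), 16.3 kcal/mol at B3LYP-D3(BJ)/def2-TZVP and 15.6 kcal/mol at ωB97M-V/def2-TZVP. Read as a step away from the level of the geometries, from B3LYP-D3(BJ)/def2-SVP to B3LYP/6-31G(d)//B3LYP-D3(BJ)/def2-SVP the barrier, counted from the complex of the two partners, rises by 1.5 kcal/mol; both barriers are in electronic energy in the gas phase. Likewise, from B3LYP-D3(BJ)/def2-SVP to B3LYP-D3(BJ)/def2-TZVP//B3LYP-D3(BJ)/def2-SVP the barrier, counted from the complex of the two partners, rises by 2.2 kcal/mol; both barriers are in electronic energy in the gas phase.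

Four continuum models close the survey. To begin, going from the gas phase to a conductor-like polarizable continuum model of acetonitrile at B3LYP-D3(BJ)/def2-SVP, in electronic energy, moves the barrier, counted from the complex of the two partners, by 1.0 kcal/mol: the two values count as about the same. Next, going from the gas phase to the SMD (solvation model based on density) continuum model of acetonitrile at B3LYP-D3(BJ)/def2-SVP, in electronic energy, moves the barrier, counted from the complex of the two partners, by 0.5 kcal/mol: the two values count as about the same. Then, going from the gas phase to a conductor-like polarizable continuum model of toluene at B3LYP-D3(BJ)/def2-SVP, in electronic energy, moves the barrier, counted from the complex of the two partners, by 0.5 kcal/mol: the two values count as about the same. Finally, going from the gas phase to the SMD (solvation model based on density) continuum model of toluene at B3LYP-D3(BJ)/def2-SVP, in electronic energy, moves the barrier, counted from the complex of the two partners, by 0.3 kcal/mol: the two values count as about the same.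

The step ends with a reaction energy of -45.9 kcal/mol at ωB97M-V/def2-TZVP//B3LYP-D3(BJ)/def2-SVP in the gas phase, in electronic energy, between the minima at the two ends of the path. Beside it stands a reaction energy of -40.0 kcal/mol at B3LYP-D3(BJ)/def2-SVP in the gas phase, in electronic energy, between the minima at the two ends of the path. The blind forecast of -41.0 kcal/mol for the reaction energy in electronic energy between the minima at the two ends of the path at ωB97M-V/def2-TZVP//B3LYP-D3(BJ)/def2-SVP in the gas phase was 4.9 kcal/mol too high.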